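Student: Which bonds change when this azide and this alkyne react, and in what order?

Tutor: Begin with the ring of five atoms in which the bonds change, and read it off the reaction as drawn: `CC[N:1]=[N+:7]=[N-:3].C[C:8]#[C:2]c1cccnc1>>CC[n:1]1[n:7][n:3][c:2](-c2cccnc2)[c:8]1C`. Three of those atoms come from the azide: N1, which carries the ethyl group, then the central N7, then the terminal N3. The other two come from the alkyne: C8, which carries the methyl group, and C2, which carries the pyridine ring. As drawn, from left to right, this step is a 1,3-dipolar cycloaddition of an azide to an alkyne.

Now compare the two sides atom by atom. On the left, N1 and C8 share no bond, and N3 and C2 share none either. On the right, N1 is joined to C8 and N3 is joined to C2, so the chain of three nitrogens and the two carbons have closed into one five-membered ring. Two bonds form, then: N1-C8 and N3-C2. C8-C2 is a triple bond on the left and a ring bond on the right, and N1-N7 and N7-N3 also end up as ring bonds.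

What the drawing leaves open is the path itself, and we now follow it from the reactant end towards the product end, one question at a time. For the energies, barriers are counted from the complex of the two partners; unless something else is named they are given in electronic energy, in the gas phase, at B3LYP-D3(BJ)/def2-SVP. For the bonds, charges are IAO charges and bond orders are Wiberg bond orders in the IAO basis.

Keep your eye on the two atom pairs N1 with C8 and N3 with C2, the pairs that bond in the drawing. In the calculation, at 26% of the stretch of the path in which the bonds change the electronic energy at B3LYP-D3(BJ)/def2-SVP in the gas phase is 22.2 kcal/mol above the complex of the two partners, with N1-C8 at 2.24 Å (bond order 0.23), N3-C2 at 2.27 Å (0.23).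

Where does the transition state lie? The transition state lies at 29% of the stretch of the path in which the bonds change. The calculation gives a 22.3 kcal/mol barrier in electronic energy above the complex of the two partners at B3LYP-D3(BJ)/def2-SVP in the gas phase. Beside it stands a 25.9 kcal/mol barrier in electronic energy above the complex of the two partners at ωB97M-V/def2-TZVP//B3LYP-D3(BJ)/def2-SVP in the gas phase. The path runs in one stage.

How far have the bond changes come at that saddle point? Judged by how far the bond changes have come at the transition state, 21% on average (under 40% early, over 60% late), the transition state is early; the per cent of the stretch says where it lies on the way, which is another measure. And how do N1-C8 and N3-C2 compare there? N1-C8 and N3-C2 are about equally far along at the transition state.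

Do the two new bonds change together along the path, or one after the other? Along the path N3-C2 and N1-C8 change together. Where does each reach half of its change? N1-C8 reaches half of its change at 56% of the stretch of the path in which the bonds change, and N3-C2 reaches half of its change at 55% of that stretch.

Look again at N1 with C8 and N3 with C2: at 77% of the stretch of the path in which the bonds change the electronic energy at B3LYP-D3(BJ)/def2-SVP in the gas phase is 18.3 kcal/mol below the complex of the two partners, with N1-C8 at 1.67 Å (bond order 0.93), N3-C2 at 1.66 Å (0.96). The point at 77% of that stretch is not the path's end: its energy stands 48.4 kcal/mol above the minimum at the product end of the path. The full path carries a reaction energy of -66.7 kcal/mol in electronic energy between the minima at the two ends of the path at B3LYP-D3(BJ)/def2-SVP in the gas phase.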